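Start with the alkyne `C[C:7]#[C:2]c1cccnc1`. C7 carries a methyl group and C2 carries a pyridine ring, so the two alkyne carbons have different neighbours, and neither of them carries a hydrogen. The other partner, `[CH:5]#[N+:3][CH2-:1]`, has three atoms in a row: C5 with one hydrogen, then N3 with the positive charge, then C1, a methylene end with the negative charge. N3 sits between C5 and C1, and only hydrogens sit on those two carbons.

The step as drawn is `[CH:5]#[N+:3][CH2-:1].C[C:7]#[C:2]c1cccnc1>>C[C:7]1=[C:2](c2cccnc2)[CH:5]=[N:3][CH2:1]1`. As drawn, from left to right, this step is a 1,3-dipolar cycloaddition of a nitrile ylide to an alkyne.

Reading the drawing, two bonds form. C5-C2 is a new bond between the carbon with one hydrogen and the alkyne carbon with the pyridine ring. C1-C7 is a new bond between the methylene end and the alkyne carbon with the methyl group. C2-C7 is drawn triple in the alkyne and double on the right-hand side of the equation, and C5-N3 likewise goes from triple to double. The ring in the drawn product has five atoms, one of them nitrogen, and the pyridine ring and the methyl group stand on neighbouring ring carbons. The hydrogen on C5 and the two on C1 stay in place as drawn, and the pyridine ring keeps the same bonds on both sides. Two things are worth knowing before planning anything with this pair: the place of the transition state on the path and the height of the barrier.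

For the numbers, the level is B3LYP-D3(BJ)/def2-SVP in the gas phase and the energies are given in electronic energy, unless something else is named; a barrier is counted from the complex of the two partners. For the bonds, charges are IAO charges and bond orders are Wiberg bond orders in the IAO basis. The path runs in one stage.

Where does the transition state lie? The transition state lies at 26% of the stretch of the path in which the bonds change. The atoms to look at there are C5 and C2, and C1 and C7. At 26% of the stretch of the path in which the bonds change the electronic energy at B3LYP-D3(BJ)/def2-SVP in the gas phase is 15.0 kcal/mol above the complex of the two partners, with C5-C2 at 2.50 Å (bond order 0.18), C1-C7 at 2.38 Å (0.24).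

How high is the barrier? The calculation arrives at a barrier in electronic energy above the complex of the two partners at B3LYP-D3(BJ)/def2-SVP in the gas phase that comes to 15.0 kcal/mol. Beside it stands a barrier in electronic energy above the complex of the two partners at ωB97M-V/def2-TZVP//B3LYP-D3(BJ)/def2-SVP in the gas phase that comes to 16.0 kcal/mol.

How far have the two forming bonds come at the transition state, counted in bond order? The two forming bonds have made 20% of their change in bond order at the transition state, on average: by that measure (under 40% early, over 60% late) it is early; where it lies on the way, in per cent of the stretch, is another measure.

Now C5 and C2 again, and C1 and C7, on the other side of the transition state. At 77% of the stretch of the path in which the bonds change the electronic energy at B3LYP-D3(BJ)/def2-SVP in the gas phase is 33.2 kcal/mol below the complex of the two partners, with C5-C2 at 1.93 Å (bond order 0.78), C1-C7 at 1.75 Å (0.89). At 77% of that stretch the path is not yet at its end: the energy there lies 50.3 kcal/mol above the minimum at the product end of the path. For the step as a whole, the calculation finds a reaction energy in electronic energy between the minima at the two ends of the path at B3LYP-D3(BJ)/def2-SVP in the gas phase that comes to -83.5 kcal/mol.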